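`C[C:13]1=[CH:10][CH:8]=[C:1](C(F)(F)F)[CH2:11][CH2:6]1.C[C:9]#[C:2]C`

Four bonds have to be made and broken here: H11-C11 and C6-H6 break, H11-C9 and H6-C2 form, and all four stand in the reaction as drawn, `C[C:13]1=[CH:10][CH:8]=[C:1](C(F)(F)F)[CH2:11][CH2:6]1.C[C:9]#[C:2]C>>C[c:13]1[cH:10][cH:8][c:1](C(F)(F)F)[cH:11][cH:6]1.C/[CH:9]=[CH:2]\C`. As drawn, from left to right, this step is a transfer of two hydrogens from a cyclohexadiene to an alkyne, drawn as one step.

Take the structures one at a time, and you will see what each atom has to do. The left-hand partner, `C[C:13]1=[CH:10][CH:8]=[C:1](C(F)(F)F)[CH2:11][CH2:6]1`, is a six-membered ring with two ring double bonds, one between C13 and C10, the other between C8 and C1. C13 carries a methyl group and C1 the trifluoromethyl group. Now count the hydrogens on the two remaining ring carbons: C11 and C6 each carry two, and each of them gives up one. These two carbons are neighbours in the ring, with C11 joined to C1 and C6 joined to C13. The other partner, `C[C:9]#[C:2]C`, has a triple bond between C9 and C2, with a methyl group on each of the two carbons.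

Now read across the arrow. H11 leaves C11 and ends up on C9, and H6 leaves C6 and ends up on C2. So C9-C2 drops to a double bond, and C11-C6 gains double-bond character. The ring comes out as a benzene ring, `Cc1ccc(C(F)(F)F)cc1`, and the alkyne comes out as an alkene, `C/[CH:9]=[CH:2]\C`, with a methyl group and a new hydrogen on each of C9 and C2.

What stays open is how the four bonds move along the path and what that costs in energy. A word on the numbers: unless something else is named, an energy here is an electronic energy at B3LYP-D3(BJ)/def2-SVP in the gas phase and a barrier is counted from the complex of the two partners. By bond order is meant the Wiberg bond order in the IAO basis, by charge the IAO charge.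

Look at H11, with C11 and C9, and at H6, with C6 and C2: the point at 4% of the stretch of the path in which the bonds change has an electronic energy at B3LYP-D3(BJ)/def2-SVP in the gas phase of 16.5 kcal/mol above the complex of the two partners, with 1.94 Å for H11-C9 (bond order 0.05), 1.94 Å for H6-C2 (0.05), 1.10 Å for H11-C11 (0.88), 1.11 Å for C6-H6 (0.88).

Where does the transition state lie? The transition state comes at 42% of the stretch of the path in which the bonds change. How high does the climb go? The calculation finds a barrier of 31.2 kcal/mol above the complex of the two partners, in electronic energy at B3LYP-D3(BJ)/def2-SVP in the gas phase. Right beside it stands a barrier of 40.7 kcal/mol above the complex of the two partners, in electronic energy at ωB97M-V/def2-TZVP//B3LYP-D3(BJ)/def2-SVP in the gas phase.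

And how do the four bonds stand against one another at that point? At the transition state, H11-C9, H6-C2, H11-C11 and C6-H6 are about equally far along. Do the two new bonds change together or one after the other, and what about the two that break? Along the path H6-C2 and H11-C9 change together, and along the path C6-H6 and H11-C11 change together. The path runs in one stage.

Come back now to H11 and H6, with the same four carbons: the point at 73% of the stretch of the path in which the bonds change has an electronic energy at B3LYP-D3(BJ)/def2-SVP in the gas phase of 5.0 kcal/mol below the complex of the two partners, with 1.09 Å for H11-C9 (bond order 0.85), 1.09 Å for H6-C2 (0.86), 1.75 Å for H11-C11 (0.08), 1.77 Å for C6-H6 (0.08). The path goes on beyond the point at 73% of that stretch: the energy there is still 37.9 kcal/mol above the minimum at the product end of the path. The calculation gives a reaction energy that comes to -42.9 kcal/mol between the minima at the two ends of the path, in electronic energy at B3LYP-D3(BJ)/def2-SVP in the gas phase.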